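Step for these notes: `c1(cc(ccc1)-c1cnc(F)cc1)[C@H](C)NC(=O)/[CH:4]=[CH:7]/c1c(cccc1)F.[cH:8]1[cH:9]o[cH:5][cH:1]1>>c1([C@H:7]2[C@H:5]3[CH:1]=[CH:8][C@H:9](O3)[C@@H:4]2C(N[C@H](c2cc(-c3cnc(cc3)F)ccc2)C)=O)ccccc1F`.

The forecaster's first thought was that furan would be a poor diene because it would have to give up the stabilisation of its ring. The forecaster was given the structures, the changing bonds, the method and what was asked, and no number. In kind, the step is a Diels-Alder reaction.

Reading the drawing: C7-C5 forms and C4-C9 forms. C4-C7, C5-C1 and C8-C9 each drop to a single bond, and C1-C8 becomes a double bond. In the product the oxygen bridges C5 and C9.

The forecaster judged the dienophile to be only modestly activated. It reasoned that an amide carbonyl would withdraw less than an ester or anhydride because the nitrogen lone pair would feed into it. The fluorophenyl group on C7 should add conjugation that would be lost on reaction. The forecaster expected the disubstituted alkene to slow the addition further. It reasoned that the binding between the partners would be lost and would add to the barrier.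

For the geometry, the forecaster reasoned that the carbonyl would polarise the alkene. It expected C7 to be the more electrophilic end, with the larger coefficient in the lowest empty orbital. Electron flow from the furan should then make C7-C5 run ahead of C4-C9. The forecaster thought the aryl group on C7 would spread the polarisation and keep the difference moderate. It expected a late, product-like transition state because it judged the reaction to be only weakly exothermic. It guessed one figure for the barrier and one length for each forming bond.

Behind energies and geometries stands OrbMol v2 (a neural network potential). The potential was trained to match ωB97M-V with def2-TZVPD. Geometries and energies both carry a correction from a small network trained on similar steps at the potential's target DFT level. Gas-phase electronic energy is meant, measured from the partners' complex.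

How large is the barrier? The calculation returns a barrier that comes to 25.8 kcal/mol. The blind guess of 27.0 kcal/mol for the barrier lies 1.2 kcal/mol over the calculated value. Next comes a -5.0 kcal/mol reaction energy, from start to end of the path. Only one starting arrangement and conformer of the partners was followed.

How far have the bonds changed at the transition state? The charges and the Wiberg bond orders were taken from GFN2-xTB. The two new bonds show a C7-C5 bond order of 0.35 in the transition structure and a C4-C9 bond order of 0.38. The alkene bond carries a C4-C7 bond order of 1.41. The three ring bonds of the furan carry a C5-C1 bond order of 1.32, a C1-C8 bond order of 1.55 and a C8-C9 bond order of 1.30.

Now the lengths. For scale, the product has a C7-C5 length of 1.57 Å at the product end and C4-C9 measuring 1.56 Å at the path's end. The transition state has C7-C5 of length 2.14 Å. The forecast of 2.08 Å for C7-C5 is 0.06 Å shorter than the calculated value. The same saddle point has C4-C9 measuring 2.08 Å at the saddle point. The forecast of 2.30 Å for C4-C9 is 0.22 Å longer than the calculated value. The guess that C7-C5 would run ahead did not hold, as C4-C9 is slightly the shorter bond at this saddle point. The carbonyl group on the alkene lies away from the diene (exo), and the other approach is not told here.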